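In `CC(=O)[N-:8][N+:7](C)=[CH2:3]`, N8 bears an acetyl group and a formal negative charge. Its neighbour N7 bears a methyl group and a formal positive charge, and a double bond joins N7 to the methylene carbon C3. The three atoms N8, N7 and C3 form a chain, with the acetyl group on one end and two hydrogens on the other. In `FC(F)[C:2]#[CH:5]`, a triple bond joins C2 to C5. C2 bears a difluoromethyl group, whose two fluorine atoms sit on the carbon next to C2, and C5 bears one hydrogen. The reaction as drawn links the ends of the chain to the two carbons of the triple bond: `CC(=O)[N-:8][N+:7](C)=[CH2:3].FC(F)[C:2]#[CH:5]>>CC(=O)[N:8]1[N:7](C)[CH2:3][CH:5]=[C:2]1C(F)F`. As drawn, from left to right, this step is a 1,3-dipolar cycloaddition of an azomethine imine to an alkyne.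

Two bonds form, C3-C5 and N8-C2. C3-C5 joins the methylene carbon to the carbon bearing hydrogen, and N8-C2 joins the two atoms that bear the acetyl and the difluoromethyl groups. In the product as drawn, C3-N7 is a single bond, C5-C2 is a double bond, and neither nitrogen carries a formal charge. The product as drawn contains a five-membered ring of two adjacent nitrogens and three carbons.

What the drawing leaves open is the energy and the geometry along the way from one end of the path to the other. What follows is electronic energy at B3LYP-D3(BJ)/def2-SVP in the gas phase, with each barrier counted from the complex of the two partners, wherever nothing else is named. By bond order is meant the Wiberg bond order in the IAO basis. Along the path the bonds change in one stage.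

The bonds to look at on the climb are C3-C5 and N8-C2: 25% into the stretch of the path in which the bonds change, the electronic energy at B3LYP-D3(BJ)/def2-SVP in the gas phase stands at 13.8 kcal/mol above the complex of the two partners; C3-C5 is 2.19 Å long (bond order 0.32), N8-C2 is 2.42 Å long (0.19). Where does the transition state lie? The transition state comes at 26% of the stretch of the path in which the bonds change. How far have the two forming bonds changed at that point? The two forming bonds have made 26% of their change in bond order at the transition state, on average: by that measure (under 40% early, over 60% late) it is early; where it lies on the way, in per cent of the stretch, is another measure. How high does the transition state stand? The calculation gives a barrier of 13.9 kcal/mol above the complex of the two partners, in electronic energy at B3LYP-D3(BJ)/def2-SVP in the gas phase. Beside it stands a barrier of 15.7 kcal/mol above the complex of the two partners, in electronic energy at ωB97M-V/def2-TZVP//B3LYP-D3(BJ)/def2-SVP in the gas phase.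

The bonds to look at next are C3-C5 and N8-C2: 76% into the stretch of the path in which the bonds change, the electronic energy at B3LYP-D3(BJ)/def2-SVP in the gas phase stands at 32.9 kcal/mol below the complex of the two partners; C3-C5 is 1.54 Å long (bond order 0.99), N8-C2 is 1.56 Å long (0.91). The point at 76% of that stretch is not the path's end: its energy stands 20.7 kcal/mol above the minimum at the product end of the path. For the whole step the calculation finds a reaction energy that comes to -53.6 kcal/mol between the minima at the two ends of the path, in electronic energy at B3LYP-D3(BJ)/def2-SVP in the gas phase.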